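`CC[C:8](CC)=[O+:9][O-:6].N#CCC[NH2:3]`

Two ethyl groups sit on C8 of the carbonyl oxide `CC[C:8](CC)=[O+:9][O-:6]`, and N3 of the amine `N#CCC[NH2:3]` carries two hydrogens, one of them H3, and a chain of two methylene groups that ends in a cyano group. The reaction as drawn is `CC[C:8](CC)=[O+:9][O-:6].N#CCC[NH2:3]>>CC[C:8](CC)([O:9][OH:6])[NH:3]CCC#N`. As drawn, from left to right, this step is an addition of an N-H bond across a carbonyl oxide. The left side holds two separate molecules. In the carbonyl oxide, C8 is double-bonded to O9 and O9 is single-bonded to O6; O9 bears a formal positive charge and O6 a formal negative charge. The amine carries no formal charge. The right side holds one neutral molecule, `CC[C:8](CC)([O:9][OH:6])[NH:3]CCC#N`. C8-N3 forms, a new bond that links the two reactants. O6-H3 forms and N3-H3 breaks: H3 passes from N3 to O6. C8-O9 drops to a single bond. In the product, C8 bears four substituents: the two ethyl groups, O9 and N3. N3 bears C8, the cyanoethyl chain and one hydrogen. O6 ends a hydroperoxy group on C8, with O9 as its inner oxygen. The comparison is of electronic energies in the gas phase; the geometries come from B3LYP-D3(BJ)/def2-SVP and stay the same at both levels; by reaction energy is meant the difference between the separate, relaxed molecules of the two sides. From B3LYP/def2-SVP to B3LYP-D3(BJ)/def2-SVP this step's reaction energy goes from -35.8 kcal/mol to -44.0 kcal/mol: a shift of -8.2 kcal/mol. In this class, with 41 steps counted, the median shift is -6.8 kcal/mol, with eight of ten between -8.6 kcal/mol and -5.0 kcal/mol; among those counted, this step lies inside that span. On a further step of the class, take 6.8 kcal/mol off the value at B3LYP/def2-SVP, and the result estimates that step's reaction energy at B3LYP-D3(BJ)/def2-SVP, give or take 1.8 kcal/mol (how far that span reaches from its median); it is the shift's spread that the margin measures: how near either level comes to the true value is another matter. Applied to this step, the rule turns -35.8 kcal/mol into -42.6 kcal/mol (less 6.8 kcal/mol); at B3LYP-D3(BJ)/def2-SVP the calculation gives -44.0 kcal/mol, a gap of 1.4 kcal/mol, inside the margin; taken over unchanged, the value at B3LYP/def2-SVP would lie 8.2 kcal/mol from the one at B3LYP-D3(BJ)/def2-SVP.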